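Look at the groups around the reacting atoms in this reaction: `C/[N:2]=[C:5](\C)[CH-:6][N+:8]#[C:1]c1ccc(Br)cc1>>C[n:2]1[c:5](C)[cH:6][n:8][c:1]1-c1ccc(Br)cc1`. As drawn, from left to right, this step is a ring closure of a C-imidoyl nitrile ylide to an imidazole. What sits on C1? A phenyl ring with bromine at its para position, and a triple bond joins C1 to N8. What sits on N2? A methyl group, and a double bond joins N2 to C5. C5 carries a methyl group of its own and a single bond to C6, which bears one hydrogen and the formal negative charge. N8 bears the formal positive charge and links C6 to C1. Which bond is new? C1-N2 forms and joins the two ends of the open chain. You can count five ring atoms in the product: N2, C5, C6, N8 and C1. What happens to the bonds along that ring? C5-N2 drops to a single bond. C6-C5 gains double-bond character. C1-N8 drops from a triple to a double bond. Neither C6 nor N8 bears a formal charge in the product. Barriers are told in electronic energy, at B3LYP-D3(BJ)/def2-SVP; each barrier stands above the reactant at its lowest located minimum; nothing was optimised in a solvent model: the gas-phase geometries are kept, and the energy in such a model is computed on them as they are. For this step the calculation gives a barrier of 1.3 kcal/mol in the gas phase and of 2.1 kcal/mol in a conductor-like polarizable continuum model of acetonitrile; the shift with the change of medium is +0.8 kcal/mol. Looking at all 64 counted steps of this class, the shifts centre on a median of +0.9 kcal/mol, with eight of ten inside +0.4 kcal/mol to +1.3 kcal/mol; this step is one of the counted; it lies within that span. With a further step of the class in view, its barrier in the gas phase plus 0.9 kcal/mol stands for the one in the conductor-like model of acetonitrile, in most cases within 0.5 kcal/mol, the span's greatest distance from the median; such a margin leaves the continuum model's own error aside; at 0.5 kcal/mol the margin is over half of the median's 0.9 kcal/mol: the rule says which way the barrier shifts rather than how far. With this step's own numbers the rule reads 1.3 kcal/mol plus 0.9 kcal/mol, or 2.2 kcal/mol; in the conductor-like model of acetonitrile the calculation finds 2.1 kcal/mol, a distance of 0.1 kcal/mol, inside the margin; the barrier in the gas phase, left as it is, lies 0.8 kcal/mol from the value computed in the conductor-like model of acetonitrile.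

How often such an estimate holds was counted on some computed cases of the class; for further cases it may hold less often.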